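The 2-furyl member: `c1coc(/[CH:8]=[CH:9]/[CH:6]=[CH2:4])c1.O=C[C:1](Br)=[CH2:3]>>O=C[C@:1]1(Br)[CH2:4][CH:6]=[CH:9][C@@H:8](c2ccco2)[CH2:3]1`

The methyl member: `C/[CH:8]=[CH:9]/[CH:6]=[CH2:4].O=C[C:1](Br)=[CH2:3]>>C[C@H:8]1[CH:9]=[CH:6][CH2:4][C@:1](Br)(C=O)[CH2:3]1`

One class holds both reactions shown: taken from left to right as drawn, either one is a Diels-Alder reaction.

Single change between the two: the group on C8. The 2-furyl member has a furan ring there, bound through the ring carbon next to the oxygen; the methyl member has a methyl group. Left-hand side, both members: two molecules. One is a diene, the open chain C4, C6, C9, C8, with double bonds at C4-C6 and C9-C8, C4 as its methylene end and the changed group on the other end, C8. The other is an alkene with its double bond at C1-C3, bromine and a formyl group on C1, and C3 as its methylene end. Right-hand side, both members: one molecule, a six-membered carbon ring running C1, C4, C6, C9, C8, C3. Two bonds form, C4-C1 and C8-C3. C4-C6, C9-C8 and C1-C3 each drop to a single bond, and C6-C9 rises to a double bond. Now the group's place: C8 is an atom whose bonds change, and the group stands directly on it on both sides. On the left, C8 is the diene's end carbon; on the right, it is a ring carbon bonded to C3 and C9.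

The four numbers rest on the structures optimised at B3LYP-D3(BJ)/def2-SVP; a reaction energy is, for both members, the difference between the separate, relaxed molecules of the two sides, left-hand side subtracted from right-hand side; a difference of 1.0 kcal/mol or less is too close to call; above that, the lower reaction energy is the more negative or less positive one; the reaction energies compared are electronic ones, for the gas phase.

At M06-2X/def2-TZVP the 2-furyl member shows a reaction energy of -40.9 kcal/mol, the methyl member one of -45.5 kcal/mol: a difference of 4.6 kcal/mol, and the methyl member lies lower.

At ωB97M-V/def2-TZVP the reaction energy of the 2-furyl member is -44.4 kcal/mol and that of the methyl member -47.7 kcal/mol; the difference comes to 3.3 kcal/mol, and the lower value belongs to the methyl member.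

Run the methyl member's reaction forwards and the 2-furyl member's backwards, on paper: the energy of that exchange is the methyl member's reaction energy less the 2-furyl member's.

The 2-furyl member's reaction energy shifts by -3.5 kcal/mol between M06-2X/def2-TZVP and ωB97M-V/def2-TZVP; the methyl member's shifts by -2.2 kcal/mol: the difference goes from -4.6 kcal/mol to -3.3 kcal/mol, a change of 1.3 kcal/mol.

Within the class (3,579 counted pairs from 3,823 reactions), the median shift of a reaction energy is 2.6 kcal/mol in size, the median change of a difference 0.2 kcal/mol; eight in ten differences change by 0.4 kcal/mol or less; a lower member is named at M06-2X/def2-TZVP in 2,149 pairs; at ωB97M-V/def2-TZVP that member stays lower in 2,058, gives way in none, and the call is too close in 91; that count includes this pair.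

Given a further pair from this class, the difference at M06-2X/def2-TZVP is kept as the estimate at ωB97M-V/def2-TZVP, with 0.4 kcal/mol either way covering eight cases out of ten; in 2,058 of the 2,149 ranked pairs the lower member stays the same; for a single reaction energy the median shift is 2.6 kcal/mol, two times the difference's 0.2 kcal/mol or more; the accuracy of either level is not what these counts test.

In this pair the difference changes by 1.3 kcal/mol, outside the rule's 0.4 kcal/mol; at M06-2X/def2-TZVP as at ωB97M-V/def2-TZVP, the lower reaction energy belongs to the methyl member.

How often such an estimate holds was counted on some computed cases of the class; for further cases it may hold less often.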